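Question: what happens, bond by bond, in the step `CC(=O)[C:5](C(C)=O)=[S+:3][O-:9].c1coc([C:6]#[CH:4])n1>>CC(=O)[C:5]1(C(C)=O)[S:3][O:9][CH:4]=[C:6]1c1ncco1`, and how high is its barrier?

C5-C6 and O9-C4 have to form, and none of the drawn bonds breaks outright. C5-S3 drops to a single bond, and the triple bond C6-C4 becomes a double bond. The product holds a five-membered ring of C5, S3, O9, C4 and C6.

The step drawn here, read from left to right, is a 1,3-dipolar cycloaddition of a sulfine (a thiocarbonyl oxide) to an alkyne.

Partner A is `CC(=O)[C:5](=[S+:3][O-:9])C(C)=O`, which bears S3, C5 and O9, and partner B is `[CH:4]#[C:6]c1ncco1`, which bears C4 and C6. In partner A, S3 stands between C5 and O9, and C5 carries two acetyl groups. In partner B, C6 carries the oxazole ring and C4 carries a hydrogen. The drawing fixes which end goes where: C6 bonds to C5, and C4 bonds to O9.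

Three questions are open. Do the bonds change in a single passage along the path, or is there a stage between? What do the forming bonds look like at the transition state? How much does the climb cost?

Along the path the bonds change in one stage. The optimised transition state has lengths of 2.42 Å for C5-C6 and 1.94 Å for O9-C4 at the transition state. The path ends with C5-C6 at 1.52 Å at the product end of the path and O9-C4 at 1.33 Å.

By bond order is meant the Wiberg bond order in the IAO basis, by charge the IAO charge, at B3LYP-D3(BJ)/def2-SVP. How far has each forming bond come? On this measure, C5-C6 has covered 25% of the way to its product bond order at the transition state, and O9-C4 has covered 34% of the way to its product bond order. The bonds of the reacting skeleton show a bond order of 1.33 for C5-S3, a bond order of 2.37 for C6-C4 and a bond order of 1.15 for S3-O9. The two forming bonds have made 30% of their change in bond order on average, and this is an early transition state.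

Which pairing of frontier orbitals between the two partners has the narrower gap? The gap from the HOMO of partner B to the LUMO of partner A at B3LYP-D3(BJ)/def2-SVP, 3.3 eV, is smaller than the gap from the HOMO of partner A to the LUMO of partner B at B3LYP-D3(BJ)/def2-SVP, 6.1 eV.

How high is the climb? What follows is enthalpy at ωB97M-V/def2-TZVP on geometries from B3LYP-D3(BJ)/def2-SVP in the gas phase, with each barrier counted from the separated molecules, wherever nothing else is named. The calculation gives a barrier that comes to 20.9 kcal/mol above the separated molecules, in enthalpy at ωB97M-V/def2-TZVP//B3LYP-D3(BJ)/def2-SVP in the gas phase.

What does it cost, in electronic energy, to bend each partner into shape, and what comes back from their contact? The 16.3 kcal/mol of electronic energy to distort partner A, the 11.1 kcal/mol of electronic energy to distort partner B and the electronic interaction energy of -16.6 kcal/mol between them add up to the barrier of 10.8 kcal/mol in electronic energy above the separated molecules at B3LYP-D3(BJ)/def2-SVP in the gas phase.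

Where does the step end? The calculated step closes with a reaction energy that comes to -55.4 kcal/mol between the separate, relaxed molecules of the two sides, in enthalpy at ωB97M-V/def2-TZVP//B3LYP-D3(BJ)/def2-SVP in the gas phase.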